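`C[CH:2]=[N+:8]=[N-:4].O=S(=O)(c1ccc(Cl)cc1)[C:9]#[N:3]>>C[C@@H:2]1[N:8]=[N:4][N:3]=[C:9]1S(=O)(=O)c1ccc(Cl)cc1`

`[CH2:2]=[N+:8]=[N-:4].O=S(=O)(c1ccc(Cl)cc1)[C:9]#[N:3]>>O=S(=O)(c1ccc(Cl)cc1)[C:9]1=[N:3][N:4]=[N:8][CH2:2]1`

Each of the two reactions drawn here, read from left to right, is a 1,3-dipolar cycloaddition of a diazo compound to a cyano group.

Both reactions share one partner, a sulfonyl cyanide. Its cyano group, C9 triple-bonded to N3, is attached through C9 to the sulfur of a sulfonyl group, and that sulfur also carries a benzene ring with a chlorine on the opposite side of the ring. Both diazo compounds have the same three-atom chain, C2, N8 and N4, with the positive charge drawn on N8 and the negative charge on N4. The bond changes are the same in each case. Two bonds form: C2-C9 and N4-N3. C2-N8 drops to a single bond. C9-N3 is a triple bond in the sulfonyl cyanide and a double bond in the product. No bond breaks as drawn, and the sulfonyl group stays on C9.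

The one difference is on C2. In the methyl member the diazo compound is diazoethane, with a methyl group and a hydrogen on C2. In the hydrogen member it is diazomethane, with two hydrogens there. The changed group therefore sits directly on a reacting atom, the carbon that gains the bond to C9. Each product is a five-membered ring of C2, N8, N4, N3 and C9, with three nitrogens in a row and a double bond drawn between N8 and N4. C2 is the ring's one saturated atom.

Either member's barrier starts from the separated molecules; all barriers here are electronic energies in the gas phase; a gap is called only where it is larger than 1.0 kcal/mol; each structure is the one optimised at B3LYP-D3(BJ)/def2-SVP, whatever the level of its energy.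

At M06-2X/def2-TZVP one finds a barrier of 3.7 kcal/mol for the methyl member and of 6.3 kcal/mol for the hydrogen member: the methyl member has the lower one, by 2.6 kcal/mol.

The barriers at ωB97M-V/def2-TZVP are 3.4 kcal/mol for the methyl member and 6.2 kcal/mol for the hydrogen member; between the two lies a gap of 2.8 kcal/mol, the methyl member being the lower.

With the change of level the methyl member's barrier moves by -0.3 kcal/mol and the hydrogen member's by -0.1 kcal/mol; taken as the hydrogen member's barrier less the methyl member's, the gap is +2.6 kcal/mol at M06-2X/def2-TZVP and +2.8 kcal/mol at ωB97M-V/def2-TZVP, a move of 0.2 kcal/mol.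

Among 47 counted pairs that 39 reactions of the class form, 1.3 kcal/mol is the median size of a barrier's move and 0.4 kcal/mol that of a gap's; eight of ten gaps move by 1.2 kcal/mol or less; counted over the 37 pairs whose gap is called at M06-2X/def2-TZVP: the same order at ωB97M-V/def2-TZVP in 35, the other order in none, too close to call in 2; the count holds this pair too.

Should a further pair of this class come up, take the gap at M06-2X/def2-TZVP as the estimate of the gap at ωB97M-V/def2-TZVP, usually to within 1.2 kcal/mol; a barrier by itself moves by 1.3 kcal/mol in the median, at least twice as far as a gap (0.4 kcal/mol); how true either level is lies outside these numbers.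

This pair's own move of the gap, 0.2 kcal/mol, lies within the 1.2 kcal/mol of eight in ten; the pair's order holds: the methyl member has the lower barrier at M06-2X/def2-TZVP and at ωB97M-V/def2-TZVP.

How often such an estimate holds was counted on some computed cases of the class; for further cases it may hold less often.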